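On seeing `[CH2:1]=[CH:9][O:3][CH2:8][C:4](=[CH2:5])c1ccc(Br)cc1` and `[CH2:8]=[C:4]([CH2:5][CH2:1][CH:9]=[O:3])c1ccc(Br)cc1`, the forecaster thought of a thermal sigmatropic shift of an allyl vinyl ether into an unsaturated aldehyde. What must happen can be read from the drawn structures. O3-C8 breaks and C1-C5 forms. C9-O3 rises to a double bond and so does C8-C4, while C1-C9 drops to a single bond and C4-C5 drops to a single bond as well. The six atoms C1, C9, O3, C8, C4 and C5 make up the ring of the chair transition state.

How high should the barrier be? The forecaster reasoned from the one substituent on the reacting core, the bromophenyl group on C4. It reasoned that this ring is joined to a double bond on both sides of the reaction, so that its influence on the barrier should be small. The forecaster thought that C4 would take on some radical or allylic character at the saddle point, and that the aryl ring could spread this out, but the allylic part of this idea is mistaken, since an allyl radical sits on the end carbons, here C5 and C8, and not on the middle carbon that bears the ring. The bromine was thought to be too remote to count. The barrier was therefore expected to lie a little under that of the unsubstituted parent ether.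

What should the saddle point look like? The forecaster argued that the ether oxygen would let the breaking of the carbon-oxygen bond run ahead of the making of the carbon-carbon bond. The breaking bond was expected to be stretched yet still partly intact, and the forming distance was expected to be the longer of the two. The forecaster judged that neither bond would be close to made or broken, so that the transition state should be central.

Now to the computed path, which begins with its course: the path runs in one stage.

How long is the forming bond at the top? The optimised saddle point has C1-C5 at 2.29 Å at the transition state, against C1-C5 at 1.54 Å at the product end of the path. On this distance, the blind forecast of 2.25 Å for C1-C5 at the transition state is 0.04 Å shorter than the calculated value and counts as a hit.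

What of the bond to oxygen? It starts with O3-C8 at 1.42 Å at the reactant end of the path, and the chair structure shows O3-C8 at 1.87 Å at the transition state. The forecast of 1.92 Å for O3-C8 is 0.05 Å longer than the calculated value and counts as a hit.

How high is the climb? A convention comes before the energy: unless something else is named, an energy here is an electronic energy at B3LYP-D3(BJ)/def2-SVP in the gas phase, and a barrier is counted from the minimum at the reactant end of the path. The calculation finds a barrier of 26.8 kcal/mol in electronic energy above the minimum at the reactant end of the path at B3LYP-D3(BJ)/def2-SVP in the gas phase. For that number, the blind forecast of 25.0 kcal/mol for the barrier in electronic energy above the minimum at the reactant end of the path at B3LYP-D3(BJ)/def2-SVP in the gas phase lies 1.8 kcal/mol under the calculated value and counts as a hit. Beyond the saddle point the path ends with a reaction energy of -17.6 kcal/mol in electronic energy between the minima at the two ends of the path at B3LYP-D3(BJ)/def2-SVP in the gas phase.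

How far have the bonds come at the saddle point? A word on terms is needed here: by bond order is meant the Wiberg bond order in the IAO basis, by charge the IAO charge. The analysis of the saddle point assigns a bond order of 0.34 for C1-C5 at the transition state and a bond order of 0.48 for O3-C8. The other bonds of the ring show a bond order of 1.37 for C9-O3, a bond order of 1.32 for C8-C4 and a bond order of 1.51 for C1-C9, and with them a bond order of 1.48 for C4-C5. Expressed as progress, C1-C5 stands at 34% of its change in bond order, and O3-C8 stands at 49% of its change in bond order. Over both, the two forming and breaking bonds have made 42% of their change in bond order on average. As to the place of the transition state on the path, the blind forecast that the transition state would be central holds: the saddle point is central.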